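What could be seen before any number existed, and what not? The forecaster had the two drawn structures, `C=[CH:8][N:1](O)[C:5](C)=[O:3]` and `C=CO/C(C)=N/O`, and the list of bonds that change. It had no length, no energy and no bond order.

The drawings themselves say this. In the reactant the vinyl carbon C8 is bonded to N1, which also carries a hydroxyl group and the acyl carbon C5. C5 bears a methyl group and the doubly bonded O3. In the product C8 is bonded to O3. C8-N1 breaks and C8-O3 forms. C5-O3 drops to a single bond and C5-N1 rises to a double bond. The labelled reaction is `C=[CH:8][N:1](O)[C:5](C)=[O:3]>>C=[CH:8][O:3]/[C:5](C)=[N:1]/O`. The four atoms C8, N1, C5 and O3 are the ones that have to come together.

How high should the climb be? The forecaster reasoned that a shift through so small a ring would be poorly supported by orbital overlap, so it expected a costly passage whatever the substituents. It thought that the hydroxyl group on N1 would make the nitrogen a poorer donor into the carbonyl group, and that this should ease the reorganisation at C5. The methyl group was thought to be a spectator. The forecaster argued that the pi system of the vinyl group could bridge N1 and O3 in part, and that this would make the migration cheaper than that of a saturated alkyl group. From these considerations it guessed its barrier.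

What should the saddle point look like? The forecaster pictured C8 as almost equidistant from N1 and O3, so it expected two stretched partial bonds of like length. It guessed the breaking bond to be slightly the longer of the two. The position of the transition state along the path was guessed to be central.

Now the calculation, and the geometry comes before anything else. What has to be known is the distance from the migrating carbon to each heteroatom. The reference for the breaking bond is C8-N1 measuring 1.40 Å at the reactant end of the path. The optimised saddle point has C8-N1 measuring 1.88 Å at the transition state. On this distance, the forecast of 1.95 Å for C8-N1 came out 0.07 Å too long, which counts as a hit. For the other contact, the reference is C8-O3 measuring 1.37 Å at the product end of the path, and the saddle point shows C8-O3 measuring 1.81 Å at the transition state. The forecast of 1.90 Å for C8-O3 came out 0.09 Å too long, which counts as a hit.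

A length alone does not tell how much of a bond is there. A convention is needed for that: by bond order is meant the Wiberg bond order in the IAO basis, by charge the IAO charge, at B3LYP-D3(BJ)/def2-SVP. The migrating carbon carries a bond order of 0.50 for C8-O3 at the transition state and a bond order of 0.48 for C8-N1. Within the acyl unit the calculation finds a bond order of 1.51 for C5-N1 and a bond order of 1.31 for C5-O3. Counted as progress, C8-O3 has covered 49% of the way to its product bond order, and C8-N1 has covered 55% of the way to its product bond order. As a mean, the two forming and breaking bonds have made 52% of their change in bond order on average. Is there a resting point on the way? The path runs in one stage. Where, then, does the saddle point lie between the two ends? The blind forecast that the transition state would be central holds: the transition state is central.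

Does the carbon in flight take up charge? C8 goes from a charge of -0.05 e on C8 at the reactant end of the path to a charge of 0.07 e on C8 at the transition state. N1 goes from a charge of 0.00 e on N1 at the reactant end of the path to a charge of -0.11 e on N1 at the transition state.

The energies remain, and they need their convention stated: unless something else is named, an energy here is an electronic energy at ωB97M-V/def2-TZVP on geometries from B3LYP-D3(BJ)/def2-SVP in the gas phase, and a barrier is counted from the minimum at the reactant end of the path. The two ends of the path are separated by a reaction energy in electronic energy between the minima at the two ends of the path at ωB97M-V/def2-TZVP//B3LYP-D3(BJ)/def2-SVP in the gas phase that comes to 11.3 kcal/mol. How much does the height depend on the functional? One answer is a 64.9 kcal/mol barrier in electronic energy above the minimum at the reactant end of the path at B3LYP-D3(BJ)/def2-SVP in the gas phase. Another is a 65.8 kcal/mol barrier in electronic energy above the minimum at the reactant end of the path at M06-2X/def2-TZVP//B3LYP-D3(BJ)/def2-SVP in the gas phase. The third is a 63.1 kcal/mol barrier in electronic energy above the minimum at the reactant end of the path at ωB97M-V/def2-TZVP//B3LYP-D3(BJ)/def2-SVP in the gas phase. Against that figure, the blind forecast of 44.0 kcal/mol for the barrier in electronic energy above the minimum at the reactant end of the path at ωB97M-V/def2-TZVP//B3LYP-D3(BJ)/def2-SVP in the gas phase came out 19.1 kcal/mol too low.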